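Question: how high is the barrier for the addition of `[CH2:7]=[N+:5]=[N-:8]` to the allyl group of `[CH2:1]=[CH:4]CN1C(=O)C=CC1=O`, and what does that figure depend on?

Read the structures as drawn. C1 is the terminal methylene carbon of the allyl group. C4 is the inner alkene carbon and carries the methylene link to the imide nitrogen of a five-membered ring with two carbonyl groups and its own double bond. In the other molecule, C7 is a methylene carbon joined to N5, and N8 is the terminal nitrogen. C7-C1 forms and N8-C4 forms, giving `O=C1C=CC(=O)N1C[C@@H]1CCN=N1`. At the saddle point the reacting atoms make a ring of five.

The forecaster reasoned that the saturated link keeps the imide out of conjugation with the reacting alkene. It thought the alkene should therefore behave like a plain alkyl-substituted one, and that the imide ring would stay a spectator. The forecaster expected an intermediate barrier, with the terminal position keeping any penalty small. For the reaction energy the forecaster argued that two pi bonds would be traded for two sigma bonds, so a strongly negative value was expected.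

A convention comes before any energy: what follows is electronic energy at ωB97M-V/def2-TZVP on geometries from B3LYP-D3(BJ)/def2-SVP in the gas phase wherever nothing else is named, with each barrier counted from the separated molecules. For this saddle point the calculation yields a 13.9 kcal/mol barrier in electronic energy above the separated molecules at ωB97M-V/def2-TZVP//B3LYP-D3(BJ)/def2-SVP in the gas phase. On the barrier: the blind forecast of 15.0 kcal/mol for the barrier in electronic energy above the separated molecules at ωB97M-V/def2-TZVP//B3LYP-D3(BJ)/def2-SVP in the gas phase was 1.1 kcal/mol too high, which counts as a hit. The product side lies at a reaction energy of -40.5 kcal/mol in electronic energy between the separate, relaxed molecules of the two sides at ωB97M-V/def2-TZVP//B3LYP-D3(BJ)/def2-SVP in the gas phase. The blind forecast of -36.0 kcal/mol for the reaction energy in electronic energy between the separate, relaxed molecules of the two sides at ωB97M-V/def2-TZVP//B3LYP-D3(BJ)/def2-SVP in the gas phase was 4.5 kcal/mol too high.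

Now the kind of energy. As a start, going from electronic energy to electronic energy with zero-point energy at B3LYP-D3(BJ)/def2-SVP in the gas phase raises the barrier, counted from the separated molecules, by 2.3 kcal/mol. Next, going from electronic energy to enthalpy at B3LYP-D3(BJ)/def2-SVP in the gas phase raises the barrier, counted from the separated molecules, by 1.2 kcal/mol. The free energy of activation is the difference in free energy between the saddle point and the chosen starting point, with thermal and entropic terms included. Here going from electronic energy to free energy (harmonic, 1 atm) at B3LYP-D3(BJ)/def2-SVP in the gas phase raises the barrier, counted from the separated molecules, by 14.3 kcal/mol. With the low modes treated separately and the standard state changed, the same saddle point has a 26.7 kcal/mol barrier in free energy (low modes after Grimme, 1 M) above the separated molecules at ωB97M-V/def2-TZVP//B3LYP-D3(BJ)/def2-SVP in the gas phase.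

Now the level of theory: keeping the structures of the saddle point and of the minima on both sides as B3LYP-D3(BJ)/def2-SVP gave them, the barrier in electronic energy above the separated molecules in the gas phase is 9.4 kcal/mol at B3LYP-D3(BJ)/def2-SVP, 14.9 kcal/mol at M06-2X/def2-TZVP, 13.0 kcal/mol at ωB97X-D/def2-SVP, 16.1 kcal/mol at ωB97X-D/def2-TZVP and 13.9 kcal/mol at ωB97M-V/def2-TZVP.

Finally the medium. For acetonitrile, going from the gas phase to the SMD (solvation model based on density) continuum model of acetonitrile at B3LYP-D3(BJ)/def2-SVP, in electronic energy, raises the barrier, counted from the separated molecules, by 1.4 kcal/mol. For toluene, going from the gas phase to the SMD (solvation model based on density) continuum model of toluene at B3LYP-D3(BJ)/def2-SVP, in electronic energy, moves the barrier, counted from the separated molecules, by 0.3 kcal/mol, which counts as about the same.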